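A carbon-carbon bond joining aromatic rings is the part that moves in every structure of this case, and the discussion stays on that bond. In each the step is a biaryl-type turn through the plane. The rings at the ends of the bond carry their own neighbours, and those neighbours are the starting point for reading each drawing. The neural network potential OrbMol v2 provided both geometries and energies.

The first structure is `Oc1c[cH:5][c:4]([c:7](c1)O)-[c:8]1[nH:1]nc[c:3]1-[c:6]1ccc(O)cc1`, molecule A. Its bond C8-C4 links a five-membered ring holding adjacent nitrogens to a benzene ring that carries hydroxy groups. Around C8-C4 of molecule A, N1 bears a hydrogen, C3 bears an aryl ring, C5 bears a hydrogen and C7 bears a hydroxy group. The aryl ring on C3 is a phenol, its hydroxy group lying opposite C6 across the ring. The group joined through C6-C3 of molecule A turns as well.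

Next comes `[cH:13]1[c:12](-[c:16]2[cH:15]ccc[c:9]2C(F)(F)F)[c:10]([C:14]#N)ccc1[C@@H](OCc1ccc(c(F)c1)C(F)(F)F)c1n(C)cnc1`, molecule B. Its bond C12-C16 links a benzene ring to another benzene ring. Away from the bond, the ring containing C12 holds a stereogenic carbon joined to a methylated imidazole ring and to a benzyl ether oxygen, and that benzyl ring bears fluorine and a trifluoromethyl group. Of the four atoms beside the axis of molecule B, C9 bears a trifluoromethyl group, C15 bears a hydrogen, C10 bears a cyano group and C13 bears a hydrogen.

The last structure is `c1c(c(ccc1)-c1[cH:18][c:24](-[c:20]2[cH:17]ccc[c:21]2O)[c:19]([C:23]#N)/c(=N\[H])[nH]1)Br`, molecule C. Its bond C24-C20 links a six-membered ring containing a nitrogen that bears a hydrogen to a benzene ring. That six-membered ring also holds an imino group and a bromophenyl ring, both away from the bond. Next to the axis of molecule C, C21 bears a hydroxy group, C17 bears a hydrogen, C19 bears a cyano group and C18 bears a hydrogen.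

How do the barriers of these structures rank, given what flanks each bond?

The drawings fix the edges of each ring, and the pairing of those edges is the next thing to read. At the transition state C3 of molecule A faces C5 and N1 faces C7. In the form it leaves the angle between the two ring planes of molecule A is about 30°, at the saddle point 0°, in the form it reaches about 30°. Here C6 is the ring carbon attached to C3, and H5 sits on C5. On the edge where C3 of molecule A faces C5, the closest contact at the transition state is C6···H5 at 2.38 Å.

Going through the plane brings C10 of molecule B past C15 and C13 past C9. The twist of one ring against the other of molecule B reads 7° at the saddle point, against about 65° in the form it leaves and about 75° in the form it reaches. Here C14 is the cyano carbon attached to C10, and H15 sits on C15. On the edge where C10 of molecule B faces C15, the closest contact at the transition state is C14···H15 at 2.04 Å. The potential was built to copy ωB97M-V/def2-TZVPD.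

At the transition state C19 of molecule C faces C17 and C18 faces C21. The angle between the two ring planes of molecule C moves from about 55° through 0° at the saddle to about 55°. Here C23 is the cyano carbon attached to C19, and H17 sits on C17. Where C19 of molecule C passes C17, the nearest approach is C23···H17 at 2.07 Å.

The energies follow from these geometries. The scale is gas-phase electronic energy, from the first minimum. The calculation yields a 1.4 kcal/mol barrier for molecule A. One starting conformer of each molecule was followed. It places a saddle point 9.5 kcal/mol above the start for molecule C, and it returns a 16.3 kcal/mol barrier for molecule B. The end minus the start of molecule A is 0.1 kcal/mol, too little to call one the lower. End minus start of molecule C comes to 0.1 kcal/mol, and the two count as level. Each molecule has a single computed saddle point here, and others may exist. The step of molecule B ends 3.4 kcal/mol above its start. The molecules differ in more than the groups next to the axis. With those limits stated, the question posed above has its answer. From the lowest barrier to the highest the order is molecule A, molecule C, molecule B.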